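For the step `C[SiH:3](C)[C:8](c1ncco1)=[O:2]>>C[SiH:3](C)[O:2][C:8]c1ncco1`, the question is which bonds are made and broken, and what stands at the reacting atoms on each side.

Si3-O2 forms and Si3-C8 breaks. The step drawn here, read from left to right, is a 1,2-shift of silicon from carbon to oxygen in an acylsilane.

The reactant is `C[SiH:3](C)[C:8](=[O:2])c1ncco1`. Its silicon, Si3, carries two methyl groups and one hydrogen, and its fourth bond goes to the carbonyl carbon C8. C8 has three neighbours: Si3, the carbonyl oxygen O2 and a carbon of a five-membered ring. That ring holds one oxygen, one nitrogen and three carbons, and the carbon bonded to C8 stands between the ring oxygen and the ring nitrogen. O2 is terminal, with C8 as its sole neighbour.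

The product is `C[SiH:3](C)[O:2][C:8]c1ncco1`, a carbene: C8 has two neighbours, O2 and the ring carbon, and bears no hydrogen. O2 now bridges Si3 and C8. C8-O2 drops to a single bond.

Each reaction energy is taken between the reactant and the product, each at its lowest located minimum; the comparison is of electronic energies in the gas phase; both levels are run on one set of geometries, from B3LYP-D3(BJ)/def2-SVP. From M06-2X/def2-TZVP to ωB97M-V/def2-TZVP this step's reaction energy goes from 25.2 kcal/mol to 25.8 kcal/mol; the shift is +0.6 kcal/mol. In this class, with 105 steps counted, the same change of level shifts the reaction energy by +0.6 kcal/mol in the median, by +0.3 kcal/mol to +0.8 kcal/mol in eight of ten; this step, one of those counted, lies inside that span. For a further step in this class, its reaction energy at M06-2X/def2-TZVP plus 0.6 kcal/mol stands for the one at ωB97M-V/def2-TZVP; the margin is 0.3 kcal/mol, as far as that span reaches from the median; the margin tells how well the one level can stand in for the other in this class, not how accurate either is. Worked on this step, 25.2 kcal/mol plus 0.6 kcal/mol makes 25.8 kcal/mol: the value at ωB97M-V/def2-TZVP, to the tenth.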